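What happens in `C/[C:3](=[CH:4]/[C:5](c1ccc(Cl)cc1)=[O:6])[O:8][SiH3:7]>>C[C:3](/[CH:4]=[C:5](/c1ccc(Cl)cc1)[O:6][SiH3:7])=[O:8]`, and how high is the climb from one side to the other?

The forecaster thought at once of the carbon framework, which would stay untouched from one side to the other. That is a good place to begin, and we can stay with the structures for a while before any number comes in. Take the atoms along the chain one at a time and write down each drawn bond. On the left, Si7 is bonded to O8, O8 to C3, and C3 carries the methyl group and a double bond to C4. C4 carries one hydrogen and is joined to C5, and C5 carries the chlorophenyl ring and a double bond to O6. On the right, Si7 is bonded to O6, C3 is double-bonded to O8, and the double bond of the chain lies between C4 and C5. The silicon carries three hydrogens on both sides. Si7 is the one atom that trades one oxygen neighbour for another. So O6-Si7 forms and O8-Si7 breaks, while C3-O8 and C5-C4 each rise to a double bond, and O6-C5 and C4-C3 each drop to a single bond.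

The step drawn here, read from left to right, is a 1,5-shift of a silyl group between the two oxygens of a silyl enol ether of a 1,3-dicarbonyl compound.

The forecaster reasoned that the electrons would flow around a closed conjugated loop through O8, C3, C4, C5, O6 and Si7. It thought that silicon would pass through a five-coordinate arrangement, and it pictured both oxygens binding it at once. The forecaster judged that the shift should be easy, with silicon ready to expand its coordination and the two oxygens close together. The forecaster assumed that the aryl ring would conjugate on both sides, and it concluded that the step would be nearly degenerate. The forecaster pictured a symmetric bridged silicon, and it concluded that the transition state would be central. Both oxygen-silicon distances were expected to be stretched over a normal single bond and essentially equal. The barrier should come out lower than those of typical bond-breaking processes, but it should be more than negligible.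

Keep those expectations in mind while we walk along the calculated path, distances before energies. At the two ends, the calculation has an O8-Si7 distance of 1.73 Å at the reactant end of the path and an O6-Si7 distance of 1.73 Å at the product end of the path. The optimised saddle point has an O6-Si7 distance of 1.89 Å at the transition state, and the forecast of 1.95 Å for O6-Si7 is 0.06 Å longer than the calculated value and counts as a hit. The same structure shows an O8-Si7 distance of 1.89 Å; the forecast of 1.93 Å for O8-Si7 is 0.04 Å longer than the calculated value and counts as a hit.

Which motion carries the molecule across? The vibrations of the saddle point include a single imaginary frequency of 260i cm-1. Of the stretching of the two forming and breaking bonds in the imaginary mode, O6-Si7 makes up 50%.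

Distances cover the two bonds to silicon, and the chain needs a second measure. The bond orders are of Wiberg's kind, in the IAO basis and the charges are IAO charges, at B3LYP-D3(BJ)/def2-SVP. Around the silicon, the saddle point has an O6-Si7 bond order of 0.47 at the transition state and an O8-Si7 bond order of 0.48. The carbon-oxygen links of the chain come with a C3-O8 bond order of 1.38 and an O6-C5 bond order of 1.36. Between the carbons stand a C5-C4 bond order of 1.33 and a C4-C3 bond order of 1.36.

Charges give another view of the atoms in the exchange, each taken at two points of the path. The calculation places -0.53 e on O8 at the reactant end of the path and -0.47 e on O8 at the transition state. Beside these stand -0.46 e on O6 at the reactant end of the path and -0.47 e on O6 at the transition state. The silicon has 0.87 e on Si7 at the reactant end of the path and 0.85 e on Si7 at the transition state.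

How far have the two bonds to silicon come? O6-Si7 stands at 60% of its change in bond order, and O8-Si7 stands at 40% of its change in bond order. The two forming and breaking bonds have made 50% of their change in bond order on average. The blind forecast that the transition state would be central holds: the transition state is central.

Now we can turn to the energies, which I have kept for the end of our walk. Unless something else is named, an energy here is an electronic energy with zero-point energy at PBE0-D3(BJ)/def2-TZVP on geometries from B3LYP-D3(BJ)/def2-SVP in the gas phase, and a barrier is counted from the reactant at its lowest located minimum. For the two sides of the step, there is a reaction energy in electronic energy with zero-point energy between the separate, relaxed molecules of the two sides at PBE0-D3(BJ)/def2-TZVP//B3LYP-D3(BJ)/def2-SVP in the gas phase that comes to -0.1 kcal/mol.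

What does a surrounding medium do to the climb? Going from the gas phase to the SMD (solvation model based on density) continuum model of acetonitrile at B3LYP-D3(BJ)/def2-SVP, in electronic energy, lowers the barrier, counted from the reactant at its lowest located minimum, by 1.5 kcal/mol. Going from the gas phase to the SMD (solvation model based on density) continuum model of toluene at B3LYP-D3(BJ)/def2-SVP, in electronic energy, moves the barrier, counted from the reactant at its lowest located minimum, by 0.6 kcal/mol, which counts as about the same.

That leaves the height of the climb itself, taken across several methods. On the geometries optimised at B3LYP-D3(BJ)/def2-SVP, the saddle point's and those of the minima on both sides, the barrier in electronic energy with zero-point energy above the reactant at its lowest located minimum in the gas phase comes to 4.2 kcal/mol at B3LYP-D3(BJ)/def2-SVP, 3.9 kcal/mol at B3LYP/6-31G(d), 4.8 kcal/mol at M06-2X/def2-TZVP, 5.6 kcal/mol at ωB97X-D/6-311+G(d,p) and 3.1 kcal/mol at PBE0-D3(BJ)/def2-TZVP. The blind forecast of 17.0 kcal/mol for the barrier in electronic energy with zero-point energy above the reactant at its lowest located minimum at PBE0-D3(BJ)/def2-TZVP//B3LYP-D3(BJ)/def2-SVP in the gas phase lies 13.9 kcal/mol over the calculated value.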